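Reacting atoms as drawn, for later me: `CC(=O)[CH:3]=[N+:6]=[N-:9].C[CH:4]=[S:7]>>CC(=O)[C@H:3]1[N:6]=[N:9][C@H:4](C)[S:7]1`. C3 carries an acetyl group and one hydrogen and is double-bonded to N6, the middle diazo nitrogen with the formal plus charge; N9, the end nitrogen, has the formal minus charge. C4 carries a methyl group and one hydrogen and is double-bonded to S7. The step drawn here, read from left to right, is a 1,3-dipolar cycloaddition of a diazo compound to a thiocarbonyl group. On the left stand two separate molecules: diazoacetone, `CC(=O)[CH:3]=[N+:6]=[N-:9]`, and thioacetaldehyde, `C[CH:4]=[S:7]`. On the right stands one neutral molecule, `CC(=O)[C@H:3]1[N:6]=[N:9][C@H:4](C)[S:7]1`, a five-membered ring of C3, N6, N9, C4 and S7. New on the product side are C3-S7 and N9-C4: two bonds form. C3-N6 drops to a single bond, and S7-C4 drops to a single bond. Both ring carbons, C3 with its acetyl group and C4 with its methyl group, are drawn as stereocentres. All energies are electronic energies in the gas phase; by reaction energy is meant the difference between the separate, relaxed molecules of the two sides; the geometries come from B3LYP-D3(BJ)/def2-SVP and stay the same at both levels. This step's reaction energy reads -16.5 kcal/mol at B3LYP/def2-SVP and -23.8 kcal/mol at B3LYP-D3(BJ)/def2-SVP: a shift of -7.3 kcal/mol. For this class (71 counted steps), the shift has a median of -8.1 kcal/mol, eight of ten from -9.5 kcal/mol to -6.2 kcal/mol; this step is among those counted and lies inside that span. As to a further step of the class, the class's rule gives its reaction energy at B3LYP-D3(BJ)/def2-SVP as the one at B3LYP/def2-SVP less 8.1 kcal/mol, with a margin of 1.9 kcal/mol, as far as that span reaches from the median; that margin is on the change of level alone. On this step: -16.5 kcal/mol less 8.1 kcal/mol gives -24.6 kcal/mol; the calculation at B3LYP-D3(BJ)/def2-SVP has -23.8 kcal/mol, 0.8 kcal/mol away, inside the margin.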